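Look at the reactant `C=[C:2]([C:1](C)=O)/[C:6](O)=[N:9]/C` and see what sits on the reacting atoms. C2 is an alkene carbon that carries a methylene end, the acetyl carbon C1 and the carbon C6. C6 bears a hydroxyl group and is drawn with a double bond to N9, which carries a methyl group. C1 has its own methyl group and its carbonyl oxygen. Now look at the product `C=[C:2]=[C:6](O)[N:9](C)[C:1](C)=O`. The acetyl group has moved. The bond C1-N9 forms, and the bond C1-C2 breaks. In the drawing C6-C2 rises to a double bond, and C6-N9 drops to a single bond. That leaves C2 as the middle carbon of an allene. The four atoms C1, C2, C6 and N9 make up the ring of the transition state.

What would you expect from the drawings alone? A forecaster who saw only the structures reasoned that the lone pair on nitrogen would push into the carbonyl carbon. It reasoned that the carbonyl oxygen could take up negative charge while C1 turned tetrahedral. The forecaster therefore expected the new bond to nitrogen to change before the old bond to carbon. It expected an addition stage and then a fragmentation stage, both through one saddle point. The forecaster judged the allene with its enol to be the costlier arrangement, so the transition state should come late. It thought a four-membered acyl transfer would be expensive, and it guessed a barrier on those grounds.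

Now follow the path. Two conventions come before anything else. On energies, barriers are counted from the minimum at the reactant end of the path; unless something else is named they are given in electronic energy, in the gas phase, at B3LYP-D3(BJ)/def2-SVP. On bonding, the bond orders are of Wiberg's kind, in the IAO basis.

Where do you stop to look? Stop where the acetyl carbon is held between its two partners, and watch both of its bonds there: 50% into the stretch of the path in which the bonds change, the electronic energy at B3LYP-D3(BJ)/def2-SVP in the gas phase stands at 44.9 kcal/mol above the minimum at the reactant end of the path; C1-N9 is 1.57 Å long (bond order 0.74), C1-C2 is 2.02 Å long (0.44). Where is the saddle point? The calculation says that the transition state comes at 50% of the stretch of the path in which the bonds change. On its position: the blind forecast that the transition state would be late holds: judged by how far the bond changes have come, the transition state is late.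

How high is the climb? The calculation gives a barrier of 44.9 kcal/mol in electronic energy above the minimum at the reactant end of the path at B3LYP-D3(BJ)/def2-SVP in the gas phase. A second level on the same geometry gives a barrier of 46.9 kcal/mol in electronic energy above the minimum at the reactant end of the path at ωB97M-V/def2-TZVP//B3LYP-D3(BJ)/def2-SVP in the gas phase. On the height: the blind forecast of 35.0 kcal/mol for the barrier in electronic energy above the minimum at the reactant end of the path at B3LYP-D3(BJ)/def2-SVP in the gas phase came out 9.9 kcal/mol too low.

Do the two bonds at C1 change one by one? The calculation finds that C1-N9 is half changed at 42% of the stretch of the path in which the bonds change, and that C1-C2 is half changed at 48% of that stretch. On the sequence: the blind forecast that C1-N9 would change before C1-C2 along the path has the numbers leaning for it: they put C1-N9 ahead, though not by enough on every measure for a firm call. On the shape of the path: the forecast that the path would run in two stages does not hold: the path has a single stage.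

Now go on to the product end of the stretch. Look again at the acetyl carbon, at its distance to nitrogen and its distance to the allene carbon that it has left, and at the energy: 100% into the stretch of the path in which the bonds change, the electronic energy at B3LYP-D3(BJ)/def2-SVP in the gas phase stands at 21.6 kcal/mol above the minimum at the reactant end of the path; C1-N9 is 1.42 Å long (bond order 1.03), C1-C2 is 2.78 Å long (0.02).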